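`Br[C:6]([CH:3]=[CH2:2])=[CH2:1].O=[N+]([O-])c1cccc(C[CH:5]=[O:4])c1`

Bromine sits on C6 of `[CH2:2]=[CH:3][C:6](=[CH2:1])Br`, the inner diene carbon that also carries the methylene end C1; the other methylene end, C2, is joined to C3. In `[O:4]=[CH:5]Cc1cccc([N+](=O)[O-])c1` the aldehyde carbon C5 bears a methylene link to a benzene ring with a nitro group, and O4 is the aldehyde oxygen. The reaction as drawn is `Br[C:6]([CH:3]=[CH2:2])=[CH2:1].O=[N+]([O-])c1cccc(C[CH:5]=[O:4])c1>>O=[N+]([O-])c1cccc(C[C@H:5]2[CH2:2][CH:3]=[C:6](Br)[CH2:1][O:4]2)c1`. As drawn, from left to right, this step is a hetero-Diels-Alder reaction of a diene with a heterodienophile. In the product, a six-membered ring holds O4, C5, C2, C3, C6 and C1, with the bromine still on C6. Two bonds form, C2-C5 and C1-O4. C3-C6 rises to a double bond. C2-C3 drops to a single bond, C6-C1 drops to a single bond and C5-O4 drops to a single bond.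

The drawing leaves two questions open: how high is the barrier, and how far does its number differ from level to level? The saddle point and the minima on both sides were optimised at B3LYP-D3(BJ)/def2-SVP in gas phase, and every other level here is a single point on those geometries. At the saddle point the reacting atoms form a ring of six atoms, and the transition state is exo.

Unless something else is named, barriers are counted from the separated molecules and given in electronic energy, in the gas phase, at B3LYP-D3(BJ)/def2-SVP. The climb to the saddle point comes out as a barrier that comes to 19.4 kcal/mol above the separated molecules, in electronic energy at B3LYP-D3(BJ)/def2-SVP in the gas phase. For the whole step, the calculation finds a -30.1 kcal/mol reaction energy between the separate, relaxed molecules of the two sides, in electronic energy at B3LYP-D3(BJ)/def2-SVP in the gas phase.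

Now take the level that keeps the basis set of the geometry's own level and leaves out the dispersion term. Its single point gives a barrier that comes to 28.6 kcal/mol above the separated molecules, in electronic energy at B3LYP/def2-SVP//B3LYP-D3(BJ)/def2-SVP in the gas phase. The two sides of the step are separated there by a -23.3 kcal/mol reaction energy between the separate, relaxed molecules of the two sides, in electronic energy at B3LYP/def2-SVP//B3LYP-D3(BJ)/def2-SVP in the gas phase. With B3LYP-D3(BJ)/def2-SVP as the reference, B3LYP/def2-SVP//B3LYP-D3(BJ)/def2-SVP gives a barrier, counted from the separated molecules, that is 9.2 kcal/mol higher, in electronic energy in the gas phase.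

Next comes a change of basis set, with the dispersion term kept. This single point places the saddle point at a barrier that comes to 17.8 kcal/mol above the separated molecules, in electronic energy at B3LYP-D3(BJ)/6-31G(d)//B3LYP-D3(BJ)/def2-SVP in the gas phase. For the whole step, the computed value is a -30.4 kcal/mol reaction energy between the separate, relaxed molecules of the two sides, in electronic energy at B3LYP-D3(BJ)/6-31G(d)//B3LYP-D3(BJ)/def2-SVP in the gas phase. With B3LYP-D3(BJ)/def2-SVP as the reference, B3LYP-D3(BJ)/6-31G(d)//B3LYP-D3(BJ)/def2-SVP gives a barrier, counted from the separated molecules, that is 1.6 kcal/mol lower, in electronic energy in the gas phase.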